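Frontier orbitals open this account of two molecules. Partner A is `C[N:3]=[N+:1]=[N-:2]`, which bears N1, N2 and N3, and partner B is `CC(C)N(C)[C:8]#[N:6]`, which bears N6 and C8. Partner A has the HOMO of partner A at -7.0 eV at B3LYP-D3(BJ)/def2-SVP and the LUMO of partner A at -0.8 eV at B3LYP-D3(BJ)/def2-SVP. Partner B has the HOMO of partner B at -6.5 eV at B3LYP-D3(BJ)/def2-SVP and the LUMO of partner B at 0.9 eV at B3LYP-D3(BJ)/def2-SVP. Which pairing of a filled orbital with an empty one has the narrower gap? The gap from the HOMO of partner B to the LUMO of partner A at B3LYP-D3(BJ)/def2-SVP, 5.8 eV, is smaller than the gap from the HOMO of partner A to the LUMO of partner B at B3LYP-D3(BJ)/def2-SVP, 7.9 eV.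

What do these molecules do to each other? The step is drawn as `C[N:3]=[N+:1]=[N-:2].CC(C)N(C)[C:8]#[N:6]>>CC(C)N(C)[c:8]1[n:3](C)[n:1][n:2][n:6]1`. The step drawn here, read from left to right, is a 1,3-dipolar cycloaddition of an organic azide to a cyano group.

Which bonds have to form, and what sits on the reacting atoms? N3 bears the methyl group and stands at one end of the nitrogen chain, with N2 at the other end and N1 in the middle. C8 bears a nitrogen that carries a methyl group and an isopropyl group, and N6 is the end of the cyano group. Two new bonds form, N3-C8 and N2-N6. The drawn product holds a five-membered ring of N3, N1, N2, N6 and C8.

How long are the new bonds at the saddle point? The optimised structure has lengths of 1.95 Å for N3-C8 and 2.14 Å for N2-N6 at the transition state. The finished ring has N3-C8 measuring 1.36 Å at the product end of the path and N2-N6 measuring 1.35 Å.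

How far has each bond come, and where does this point lie between the two ends? For this count, the bond orders are of Wiberg's kind, in the IAO basis and the charges are IAO charges, at B3LYP-D3(BJ)/def2-SVP. N3-C8 has covered 32% of the way to its product bond order at the transition state, and N2-N6 has covered 26% of the way to its product bond order. The two forming bonds have made 29% of their change in bond order on average, and this is an early transition state. Partner B keeps a C8-N6 bond order of 2.35 at the transition state, and partner A keeps an N3-N1 bond order of 1.37 and an N1-N2 bond order of 2.16.

Which partner gives electrons on the way to this point? Partner A has given up 0.08 e of charge at the transition state, and partner B has taken up 0.08 e of charge at the transition state. On N2, the charge goes from -0.22 e on N2 at the reactant end of the path to -0.07 e on N2 at the transition state.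

What shape does the path take? The path has a single stage.

How high is the climb? What follows is electronic energy at ωB97M-V/def2-TZVP on geometries from B3LYP-D3(BJ)/def2-SVP in the gas phase, with each barrier counted from the complex of the two partners, wherever nothing else is named. The calculation gives a 31.4 kcal/mol barrier in electronic energy above the complex of the two partners at ωB97M-V/def2-TZVP//B3LYP-D3(BJ)/def2-SVP in the gas phase.

Where does the step end? Past the saddle point comes a reaction energy that comes to -29.1 kcal/mol in electronic energy between the minima at the two ends of the path at ωB97M-V/def2-TZVP//B3LYP-D3(BJ)/def2-SVP in the gas phase.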